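At the reactant end of the path, before any bond has started to change, the step stands as drawn in `C/[C:9](=[CH:6]/[C:2](C(F)(F)F)=[O:8])[O:4][C:1](=O)c1ccc(Cl)cc1>>C[C:9](/[CH:6]=[C:2](/C(F)(F)F)[O:8][C:1](=O)c1ccc(Cl)cc1)=[O:4]`. As drawn, from left to right, this step is a 1,5-shift of an acyl group between the two oxygens of an enol ester of a 1,3-dicarbonyl compound.

The reactant is an enol ester. Its chain of heavy atoms runs from C9, which carries a methyl group, through C6 to C2, which carries a trifluoromethyl group. As drawn, C9 and C6 are joined by a double bond, and C6 bears one hydrogen. C2 is a carbonyl carbon, doubly bonded to O8. C9 also carries O4, and O4 is joined to C1, the carbonyl carbon of a benzoyl group whose benzene ring holds a chlorine atom opposite the point of attachment to C1. O4 is thus the ester oxygen of the reactant, and O8 is a carbonyl oxygen that carries no acyl group.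

The product is an isomer and again an enol ester. In it, O8 holds the acyl group, C2 is the enol carbon, and C9 is a carbonyl carbon, doubly bonded to O4.

One bond forms in this step and one breaks: O8-C1 forms, and O4-C1 breaks. C1 moves from O4 to O8, and it takes its own carbonyl oxygen and its chlorinated ring with it; that part of the molecule is drawn alike on both sides. The four bonds of the chain between the two oxygens change in order. C2-C6 rises to a double bond, and C9-O4 rises to a double bond. O8-C2 drops to a single bond, and C6-C9 drops to a single bond.

The groups at the reacting atoms differ between the two ends of the chain. The methyl group stands on C9, next to O4, the oxygen that C1 leaves. The trifluoromethyl group stands on C2, next to O8, the oxygen that C1 reaches. C6, in the middle of the chain, bears its one hydrogen, and C1 bears the chlorinated ring. The drawn structures of the two ends of the path are set apart by which of these two groups stands on the enol carbon: the methyl group in the reactant, the trifluoromethyl group in the product.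

How far a bond has come means the share that it has made of its change in Wiberg bond order between the path's two ends; energies are electronic, at B3LYP-D3(BJ)/def2-SVP, in the gas phase, counted from the minimum at the reactant end of the path. 16.0 kcal/mol is the barrier, +0.2 kcal/mol the reaction energy. The saddle point has O8-C1 at 1.79 Å (bond order 0.43) and O4-C1 at 1.79 Å (bond order 0.43). There the two forming and breaking bonds have come 51% of their way on the mean; in its class, 73 steps computed alike, the median is 50% and eight of ten lie between 49% and 51%: this step lies at the upper edge of that span. Up to a reaction energy of +0.3 kcal/mol, their median, these steps make up the half with the lower reaction energies, with saddle points at a median of 50%; the other half at 51%: in this class the two halves do not part clearly; this step is of the half with the lower reaction energies. Three classes computed alike, in the order of their median reaction energies, each with that median and with the median of how far the bonds have come at its saddle points: a 1,3-dipolar cycloaddition of a nitrile oxide to an alkene, 1,461 steps: -34.6 kcal/mol, 26%; a transfer of two hydrogens from an amine borane to an imine, 36 steps: -19.1 kcal/mol, 38%; this step's class, 73 steps: +0.3 kcal/mol, 50%. At the more reliable ωB97M-V/def2-TZVP the median reaction energy for the 1,3-dipolar cycloaddition of a nitrile oxide to an alkene would be about -45 kcal/mol in place of -34.6 kcal/mol.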